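Start with what is drawn. In `C[Si](C)(C)[C@H:6]([CH2:9][CH:2]=[CH2:3])[CH:8]=[CH2:5]` the trimethylsilyl group sits on C6, a saturated carbon that also carries a vinyl group, C8 and C5, and an allyl group, C9, C2 and C3. Both double bonds end in a methylene group. The six labelled carbons can close a ring, and the calculation finds the transition state as a six-membered chair. C3-C5 forms and C9-C6 breaks. C2-C9 rises to a double bond and C6-C8 rises to a double bond. C3-C2 drops to a single bond and C8-C5 drops to a single bond. The product `C[Si](C)(C)/[CH:6]=[CH:8]/[CH2:5][CH2:3][CH:2]=[CH2:9]` has silicon directly on an alkene carbon, C6, and that alkene now lies inside the chain with trans geometry, while the other alkene still ends in a methylene group.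

From these structures the forecaster reasoned that an alkene with two substituents should be more stable than a terminal one. It reasoned that silicon on an alkene carbon should be a gain over silicon on a saturated carbon. The step was therefore expected to release some energy. For the climb, the forecaster assumed the cost of a plain chair rearrangement of this type as its starting value. It reasoned that the silyl group on C6 should weaken the breaking bond, and that it should steady the radical-like character growing at that end. The barrier was expected to lie under that of the unsubstituted parent.

A word on conventions for the energies: what follows is electronic energy at ωB97M-V/def2-TZVP on geometries from B3LYP-D3(BJ)/def2-SVP in the gas phase wherever nothing else is named, with each barrier counted from the reactant at its lowest located minimum. For the climb, the blind forecast of 30.5 kcal/mol for the barrier in electronic energy above the reactant at its lowest located minimum at ωB97M-V/def2-TZVP//B3LYP-D3(BJ)/def2-SVP in the gas phase came out 6.0 kcal/mol too low. For the balance between the two sides, the blind forecast of -5.5 kcal/mol for the reaction energy in electronic energy between the separate, relaxed molecules of the two sides at ωB97M-V/def2-TZVP//B3LYP-D3(BJ)/def2-SVP in the gas phase came out 3.9 kcal/mol too low.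

Now the kinds of energy for this saddle point. With vibrations at rest included, going from electronic energy to electronic energy with zero-point energy moves the barrier, counted from the reactant at its lowest located minimum, by 0.5 kcal/mol, which counts as about the same. The enthalpy of activation is the heat content of the transition state above that of the reactant, thermal energy included. Here going from electronic energy to enthalpy lowers the barrier, counted from the reactant at its lowest located minimum, by 1.2 kcal/mol. One step on, going from electronic energy to free energy (harmonic, 1 atm) raises the barrier, counted from the reactant at its lowest located minimum, by 1.1 kcal/mol. With the soft vibrations handled differently, the calculation gives a barrier of 37.1 kcal/mol in free energy (low modes after Grimme, 1 atm) above the reactant at its lowest located minimum at ωB97M-V/def2-TZVP//B3LYP-D3(BJ)/def2-SVP in the gas phase. At the other standard state it gives a barrier of 37.1 kcal/mol in free energy (low modes after Grimme, 1 M) above the reactant at its lowest located minimum at ωB97M-V/def2-TZVP//B3LYP-D3(BJ)/def2-SVP in the gas phase.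

Next the method, on one fixed geometry: the same saddle point gives a barrier in electronic energy above the reactant at its lowest located minimum in the gas phase of 30.7 kcal/mol at B3LYP-D3(BJ)/def2-SVP, 35.0 kcal/mol at M06-2X/def2-SVP, 34.5 kcal/mol at M06-2X/def2-TZVP, 32.6 kcal/mol at PBE0-D3(BJ)/def2-SVP and 36.5 kcal/mol at ωB97M-V/def2-TZVP. Against the geometry's own method, going from B3LYP-D3(BJ)/def2-SVP to M06-2X/def2-TZVP//B3LYP-D3(BJ)/def2-SVP, in electronic energy in the gas phase, raises the barrier by 3.8 kcal/mol. As for a surrounding medium, going from the gas phase to the SMD (solvation model based on density) continuum model of toluene at B3LYP-D3(BJ)/def2-SVP, in electronic energy, moves the barrier by 0.2 kcal/mol, which counts as about the same, and going from the gas phase to the SMD (solvation model based on density) continuum model of acetonitrile at B3LYP-D3(BJ)/def2-SVP, in electronic energy, moves the barrier by 0.2 kcal/mol, which counts as about the same.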